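`C/[CH:6]=[O+:7]/[O-:9].[H]/N=[CH:5]\C`

Bonds to make: C6-C5 forms and O9-H5 forms. Bond to give up: C5-H5 breaks. That is my whole ledger, so let me place it on the structures.

One molecule is `C/[CH:6]=[O+:7]/[O-:9]`. C6 carries a methyl group and is drawn doubly bonded to O7, which bears the positive formal charge. O9 hangs on O7 and bears the negative one. The other molecule is `[H]/N=[CH:5]\C`. C5 is the imine carbon, with a methyl group and H5 on it.

I move the atoms. H5 goes from C5 to the terminal oxygen O9. C5 takes C6 in its place. C6-O7 drops to a single bond. The formal charges are gone, and I have the hydroperoxide `[H]/N=[C:5](\C)[CH:6](C)[O:7][OH:9]`, with the imine double bond still drawn on C5.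

I count the reacting atoms: C5, H5, O9, O7, C6. At the saddle point they form a ring of five atoms. All the changes happen in the same step.

Now the question that matters to me. How high is the climb, and how much does the number move when the level changes? I fix the convention before any energy: energies are given in electronic energy at B3LYP-D3(BJ)/def2-SVP in the gas phase, unless something else is named, and a barrier is counted from the separated molecules.

For the level that found the geometries, the calculation gives a barrier of 11.5 kcal/mol in electronic energy above the separated molecules at B3LYP-D3(BJ)/def2-SVP in the gas phase.

Next I keep these geometries and take the neighbouring level. There the calculation gives a barrier of 16.7 kcal/mol in electronic energy above the separated molecules at B3LYP/def2-SVP//B3LYP-D3(BJ)/def2-SVP in the gas phase. Against the starting value, in electronic energy in the gas phase, the change from B3LYP-D3(BJ)/def2-SVP to B3LYP/def2-SVP//B3LYP-D3(BJ)/def2-SVP raises the barrier, counted from the separated molecules, by 5.2 kcal/mol.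

What does the third level say? The calculation gives a barrier of 15.4 kcal/mol in electronic energy above the separated molecules at ωB97M-V/def2-TZVP//B3LYP-D3(BJ)/def2-SVP in the gas phase. Set beside the geometry's own level, in electronic energy in the gas phase, the change from B3LYP-D3(BJ)/def2-SVP to ωB97M-V/def2-TZVP//B3LYP-D3(BJ)/def2-SVP raises the barrier, counted from the separated molecules, by 3.9 kcal/mol.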